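The case under discussion is `C(OC([C@@H]1C(=O)C=C(N([C:2]([O:4][C:1]([CH3:3])(C)C)=[O:6])c2ccc(cn2)Cl)C[C@H]1C)=O)C>>[C@@H]1([C@@H](C(=O)C=C(N([C:2]([OH:6])=[O:4])c2ncc(Cl)cc2)C1)C(OCC)=O)C.[CH2:3]=[C:1](C)C`. Read from the structures, C2 is a carbonyl carbon bearing O6 as its double-bonded oxygen, O4 as its single-bonded oxygen, and a nitrogen. That nitrogen also carries a chloropyridine ring and a ring carbon of a cyclohexenone. O4 links C2 to C1, the central carbon of a tert-butyl group. C3 is one of the three methyl carbons on C1, and H3 is one of the hydrogens on C3.

As drawn, the step is a loss of isobutene from a tert-butyl carbamate.

One bond forms, O6-H3, and two break, O4-C1 and C3-H3. In the same step, C2-O6 becomes a single bond, while C2-O4 and C1-C3 each rise to a double bond. The drawings leave the geometry of the transition state open. How long are the three bonds there, and how large is the barrier?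

In the reactant, the two bonds that break appear with O4-C1 at 1.47 Å at the start of the path and a C3-H3 distance of 1.09 Å at the reactant end of the path. The saddle point shows 1.42 Å for O6-H3 and 2.30 Å for O4-C1 and 1.25 Å for C3-H3. For the bond that forms, the product has O6-H3 measuring 0.97 Å at the product end.

What do the bond orders add to these distances? In this discussion, the bond orders are Wiberg values, computed with GFN2-xTB. At the transition state the calculation shows a bond order of 0.27 for O6-H3 at the transition state, a bond order of 0.13 for O4-C1 and a bond order of 0.54 for C3-H3. For the three bonds drawn with a different order on the two sides, the optimised structure shows a bond order of 1.36 for C2-O6, a bond order of 1.51 for C2-O4 and a bond order of 1.39 for C1-C3.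

The energies remain to be considered. The neural network potential OrbMol v2 gave both geometries and energies. The potential imitates ωB97M-V/def2-TZVPD. Each electronic energy includes a correction from a small network trained on related steps at the potential's target DFT level. For the discussion of energies, gas-phase free energy (Grimme's treatment of low modes, 298 K, 1 atm) is meant, counted from the minimum at the start of the path. The computation yields a 33.5 kcal/mol barrier for this step. For the overall balance of the step, it finds an energy change of 9.1 kcal/mol from start to end of the path, with the products still together as one complex. The barrier rests on one initial conformer. The correction enters the electronic energy only, and the thermal terms are the potential's own.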